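Notes to self on this step, structures first. In `[S-:4][N+:5]#[C:7]c1ccccc1` the phenyl group is on C7, then comes N5, and S4 is the chain end, with the formal negative charge on S4 and the formal positive charge on N5. In `[CH:9]#[C:2]COC(=O)OC` the triple bond is terminal: C9 carries a hydrogen and C2 carries a methylene that leads on to a methyl carbonate group.

As drawn, the reaction is `c1ccc([C:7]#[N+:5][S-:4])cc1.COC(=O)OC[C:2]#[CH:9]>>COC(=O)OC[c:2]1[s:4][n:5][c:7](-c2ccccc2)[cH:9]1`. Two bonds form, C7-C9 and S4-C2. The product `COC(=O)OCc1cc(-c2ccccc2)ns1` has a five-membered ring with sulfur and nitrogen as neighbours.

As drawn, from left to right, this step is a 1,3-dipolar cycloaddition of a nitrile sulfide to an alkyne.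

The forecaster reasoned that this dipole should be very reactive and high in energy, with a weak terminal sulfur bond. It thought the phenyl group on C7 would tame the dipole somewhat, so that the addition should still be easy. The forecaster expected a low barrier. The forecaster argued that the unstable dipole and the alkyne would trade two pi bonds for two strong new bonds and an aromatic ring. It expected a strongly negative reaction energy.

Now the energies. The level is ωB97M-V/def2-TZVP//B3LYP-D3(BJ)/def2-SVP in the gas phase, the energies are given in electronic energy and a barrier is counted from the separated molecules, unless something else is named. The calculation gives a barrier of 8.8 kcal/mol in electronic energy above the separated molecules at ωB97M-V/def2-TZVP//B3LYP-D3(BJ)/def2-SVP in the gas phase. The blind forecast of 14.0 kcal/mol for the barrier in electronic energy above the separated molecules at ωB97M-V/def2-TZVP//B3LYP-D3(BJ)/def2-SVP in the gas phase was 5.2 kcal/mol too high.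

Next, one kind of energy at a time. Zero-point energy comes in with a barrier of 9.2 kcal/mol in electronic energy with zero-point energy above the separated molecules at ωB97M-V/def2-TZVP//B3LYP-D3(BJ)/def2-SVP in the gas phase. Enthalpy gives a barrier of 9.1 kcal/mol in enthalpy above the separated molecules at ωB97M-V/def2-TZVP//B3LYP-D3(BJ)/def2-SVP in the gas phase. Free energy is the next kind, with a barrier of 21.0 kcal/mol in free energy (harmonic, 1 atm) above the separated molecules at ωB97M-V/def2-TZVP//B3LYP-D3(BJ)/def2-SVP in the gas phase. Treating the low modes separately gives a barrier of 22.4 kcal/mol in free energy (low modes after Grimme, 1 atm) above the separated molecules at ωB97M-V/def2-TZVP//B3LYP-D3(BJ)/def2-SVP in the gas phase.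

For dissolved species the standard state of a free energy is a solute at unit molar concentration, whereas a gas is referred to unit pressure. On that footing the harmonic treatment gives a barrier of 19.1 kcal/mol in free energy (harmonic, 1 M) above the separated molecules at ωB97M-V/def2-TZVP//B3LYP-D3(BJ)/def2-SVP in the gas phase. The low-mode treatment there gives a barrier of 20.5 kcal/mol in free energy (low modes after Grimme, 1 M) above the separated molecules at ωB97M-V/def2-TZVP//B3LYP-D3(BJ)/def2-SVP in the gas phase.

All of that counts from the separated molecules. The minimum at the reactant end of the path is the other starting point. From that complex the calculation has a barrier of 17.3 kcal/mol in electronic energy above the complex of the two partners at ωB97M-V/def2-TZVP//B3LYP-D3(BJ)/def2-SVP in the gas phase. The same zero yields a barrier of 18.0 kcal/mol in free energy (low modes after Grimme, 1 atm) above the complex of the two partners at ωB97M-V/def2-TZVP//B3LYP-D3(BJ)/def2-SVP in the gas phase. Counted from the complex of the two partners the barrier in electronic energy at B3LYP-D3(BJ)/def2-SVP in the gas phase is 10.8 kcal/mol higher than counted from the separated molecules. One caution: in a basis of this size each partner borrows the other's basis functions once the two are close, which lowers the complex and the transition state by a few kcal/mol against the separated molecules (basis-set superposition).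

Last, where the step leads. The path ends with a -79.0 kcal/mol reaction energy in electronic energy between the minima at the two ends of the path at ωB97M-V/def2-TZVP//B3LYP-D3(BJ)/def2-SVP in the gas phase. The same path shows a -70.9 kcal/mol reaction energy in electronic energy between the minima at the two ends of the path at B3LYP-D3(BJ)/def2-SVP in the gas phase. The two sides show a -88.7 kcal/mol reaction energy in electronic energy between the separate, relaxed molecules of the two sides at ωB97M-V/def2-TZVP//B3LYP-D3(BJ)/def2-SVP in the gas phase. The blind forecast of -78.0 kcal/mol for the reaction energy in electronic energy between the separate, relaxed molecules of the two sides at ωB97M-V/def2-TZVP//B3LYP-D3(BJ)/def2-SVP in the gas phase was 10.7 kcal/mol too high.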